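Which groups sit on or next to the reacting atoms in `CC(=O)[N-:6][N+:8](C)=[CH2:2].CN(C)[CH:1]=[CH2:5]>>CC(=O)[N:6]1[N:8](C)[CH2:2][C@H:1](N(C)C)[CH2:5]1`? The step drawn here, read from left to right, is a 1,3-dipolar cycloaddition of an azomethine imine to an alkene.

In the azomethine imine `[CH2:2]=[N+:8](C)[N-:6]C(C)=O`, N6 carries the formal negative charge and an acetyl group. N8, its neighbour, carries the formal positive charge and a methyl group. C2 is double-bonded to N8 and is a methylene end with two hydrogens.

What does the alkene bring? In `[CH2:5]=[CH:1]N(C)C` the double bond joins two carbons of different kinds. C1 bears one hydrogen and a dimethylamino group, which is bonded to it through nitrogen. C5 is a methylene end with two hydrogens.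

Which atoms meet? The chain C2, N8, N6 has two ends, and the alkene has two carbons to join them. As drawn, the methylene carbon C2 joins C1, the carbon with the dimethylamino group, and the anionic nitrogen N6 joins the methylene carbon C5. C2-C1 forms, and N6-C5 forms.

What happens to the double bonds? C2-N8 drops to a single bond, and C1-C5 drops to a single bond. Nothing is drawn as breaking: every atom of both molecules stays in the one product.

What is new in the product `CC(=O)[N:6]1[CH2:5][C@@H:1](N(C)C)[CH2:2][N:8]1C`? A five-membered ring of N6, N8, C2, C1 and C5 has closed, and the two formal charges are gone. The acetyl group on N6, the methyl group on N8 and the dimethylamino group on C1 now stand on the ring, and C1, which keeps one hydrogen, is a stereocentre as drawn.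

What shape does the transition state of this step have? It is exo.

The geometries come from B3LYP-D3(BJ)/def2-SVP; the barriers, electronic energies in the gas phase, count from the separated molecules. Between B3LYP-D3(BJ)/def2-SVP and ωB97M-V/def2-TZVP this step's barrier moves by +5.2 kcal/mol: from 13.6 kcal/mol to 18.8 kcal/mol. For that change the class's median is +5.7 kcal/mol over 95 steps computed alike; eight of ten lie between +5.0 kcal/mol and +7.1 kcal/mol; this step lies inside that span. Add the class's median to a barrier at B3LYP-D3(BJ)/def2-SVP: in eight of ten or more of these steps the sum lay within 1.4 kcal/mol of the barrier at ωB97M-V/def2-TZVP; on a next step of the class allow for as much. For this step the sum is 19.3 kcal/mol and the barrier at ωB97M-V/def2-TZVP 18.8 kcal/mol: 0.5 kcal/mol apart, within the allowance; taken as it is, the barrier at B3LYP-D3(BJ)/def2-SVP misses that at ωB97M-V/def2-TZVP by 5.2 kcal/mol; this step is one of the 95 steps counted.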